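On seeing `CC(=O)Oc1ccc([C:4]#[N+:1][S-:6])cc1.[CH:2]#[CH:9]>>CC(=O)Oc1ccc(-[c:4]2[n:1][s:6][cH:9][cH:2]2)cc1`, the forecaster thought of C4 and the terminal sulfur S6 as the two reacting ends of one molecule. As drawn, from left to right, this step is a 1,3-dipolar cycloaddition of a nitrile sulfide to an alkyne. Partner A is `CC(=O)Oc1ccc([C:4]#[N+:1][S-:6])cc1`, which bears N1, C4 and S6, and partner B is `[CH:2]#[CH:9]`, which bears C2 and C9.

What can be read off the drawing? N1 stands between C4 and S6, and the aryl ring on C4 carries an ester group in the para position. C2 and C9 share a triple bond. Two bonds form, C4-C2 and S6-C9. The product holds a five-membered ring of three carbons, one nitrogen and one sulfur.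

How high should the barrier be? The forecaster reasoned that a very reactive dipole should meet an unactivated alkyne over a modest electronic barrier. It expected the bare acetylene to keep that barrier from being very low. It thought the lost translational and rotational entropy of two molecules becoming one would add a clear free-energy cost. The aryl group should have only a small effect. The forecaster concluded with a single figure for the barrier in free energy.

How long should the forming bonds be at the top of the path? The forecaster expected C4-C2 to be the shorter of the two. It reasoned that S6-C9 would stay longer because sulfur is a larger atom and its soft end interacts at longer range.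

Where should the saddle point lie along the path? The forecaster argued that a strongly stabilised product ring would make the step markedly exothermic. It reasoned that such a step with so reactive a dipole should have a transition state resembling the reactants. It pictured both forming bonds as still long and the acetylene as only slightly bent. The forecaster concluded that the transition state would be early.

Now the calculation, starting with the nature of the top of the path. The optimised saddle point has a single imaginary frequency of 386i cm-1. Along the path the bonds change in one stage.

How do the frontier orbitals of the partners line up? Partner A has the HOMO of partner A at -5.7 eV at B3LYP-D3(BJ)/def2-SVP and the LUMO of partner A at -2.0 eV at B3LYP-D3(BJ)/def2-SVP. Partner B has the HOMO of partner B at -8.0 eV at B3LYP-D3(BJ)/def2-SVP and the LUMO of partner B at 1.0 eV at B3LYP-D3(BJ)/def2-SVP. The gap from the HOMO of partner A to the LUMO of partner B at B3LYP-D3(BJ)/def2-SVP, 6.6 eV, is larger than the gap from the HOMO of partner B to the LUMO of partner A at B3LYP-D3(BJ)/def2-SVP, 6.0 eV.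

What does the climb cost? Barriers are counted from the separated molecules; unless something else is named they are given in free energy (low modes after Grimme, 1 atm), in the gas phase, at ωB97M-V/def2-TZVP//B3LYP-D3(BJ)/def2-SVP. Electronic energy comes first, split between the two partners: the 12.9 kcal/mol of electronic energy to distort partner A, the 5.5 kcal/mol of electronic energy to distort partner B and the electronic interaction energy of -11.9 kcal/mol between them add up to the barrier of 6.5 kcal/mol in electronic energy above the separated molecules at B3LYP-D3(BJ)/def2-SVP in the gas phase. Next comes free energy, functional by functional: keeping the structures of the saddle point and of the minima on both sides as B3LYP-D3(BJ)/def2-SVP gave them, the barrier in free energy (low modes after Grimme, 1 atm) above the separated molecules in the gas phase is 17.3 kcal/mol at B3LYP-D3(BJ)/def2-SVP, 17.0 kcal/mol at B3LYP-D3(BJ)/6-31G(d), 22.5 kcal/mol at M06-2X/def2-TZVP, 20.7 kcal/mol at ωB97X-D/def2-SVP and 21.1 kcal/mol at ωB97M-V/def2-TZVP. On the height of the barrier, the blind forecast of 22.0 kcal/mol for the barrier in free energy (low modes after Grimme, 1 atm) above the separated molecules at ωB97M-V/def2-TZVP//B3LYP-D3(BJ)/def2-SVP in the gas phase was 0.9 kcal/mol too high, which counts as a hit. For the step as a whole, the calculation arrives at a reaction energy of -72.3 kcal/mol in free energy (low modes after Grimme, 1 atm) between the separate, relaxed molecules of the two sides at ωB97M-V/def2-TZVP//B3LYP-D3(BJ)/def2-SVP in the gas phase.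

The geometry of the saddle point settles the next question. The carbon end of the new ring appears with C4-C2 at 2.28 Å at the transition state. The forecast of 2.22 Å for C4-C2 was 0.06 Å too short, which counts as a hit. The sulfur end appears with S6-C9 at 2.76 Å. The forecast of 2.55 Å for S6-C9 was 0.21 Å too short. The closed ring has C4-C2 at 1.44 Å at the product end of the path and S6-C9 at 1.72 Å. The motion across the saddle divides as follows: of the stretching of the two forming bonds in the imaginary mode, C4-C2 makes up 77%.

How far have the bonds come by then? The charges are IAO charges and the bond orders are of Wiberg's kind, in the IAO basis, at B3LYP-D3(BJ)/def2-SVP. On the sulfur, the path opens with a charge of -0.10 e on S6 at the reactant end of the path and arrives at a charge of 0.03 e on S6 at the transition state. The forming bonds stand with C4-C2 with a bond order of 0.24 and S6-C9 with a bond order of 0.23. The bonds of the starting molecules stand with C4-N1 with a bond order of 2.15 and C2-C9 with a bond order of 2.70. C4-C2 has made 20% of its change in bond order, and S6-C9 has made 18% of its change in bond order. At the transition state, C4-C2 and S6-C9 are about equally far along. On average the two forming bonds stand at 19% of their change in bond order at the transition state. As to the place of the saddle point on the path, the blind forecast that the transition state would be early holds: the saddle point is early.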